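As drawn, the ylide `C/[N+:8]([CH2-:2])=[CH:5]\C#N` has a bare methylene end, C2, a methyl group on N8, and a cyano group on its other carbon end, C5. In the alkene `C[C:3](C#N)=[CH2:9]`, C9 is an unsubstituted methylene carbon, while C3 bears both a methyl and a cyano group. The C2-C9 bond forms and the C5-C3 bond forms, so a five-membered ring closes in `C[N:8]1[CH2:2][CH2:9][C@@:3](C)(C#N)[C@H:5]1C#N`, where C3 carries four carbon neighbours next to the cyano-bearing C5.

The forecaster reasoned that the cyano group on the ylide would dampen its reactivity. It reasoned further that the fully substituted alkene carbon should make ring closure costlier than for a plain ylide with an open alkene, so that the barrier should be of middling height. For the reaction energy, the forecaster argued that trading two pi bonds for two sigma bonds in an unstressed ring should release much energy. It expected some of that gain to be spent on the lost delocalisation of the ylide and on the packed quaternary carbon.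

A convention is needed before any energy: what follows is electronic energy at ωB97M-V/def2-TZVP on geometries from B3LYP-D3(BJ)/def2-SVP in the gas phase wherever nothing else is named, with each barrier counted from the separated molecules. For this saddle point, of endo shape, the calculation gives a barrier in electronic energy above the separated molecules at ωB97M-V/def2-TZVP//B3LYP-D3(BJ)/def2-SVP in the gas phase that comes to 0.2 kcal/mol. The blind forecast of 13.0 kcal/mol for the barrier in electronic energy above the separated molecules at ωB97M-V/def2-TZVP//B3LYP-D3(BJ)/def2-SVP in the gas phase came out 12.8 kcal/mol too high. As to the overall energy change, the blind forecast of -42.0 kcal/mol for the reaction energy in electronic energy between the separate, relaxed molecules of the two sides at ωB97M-V/def2-TZVP//B3LYP-D3(BJ)/def2-SVP in the gas phase came out 18.9 kcal/mol too high.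

The same saddle point can be quoted in other kinds of energy. Zero-point energy is the vibrational energy that a molecule keeps even in its lowest quantum state. Its inclusion leads to a barrier in electronic energy with zero-point energy above the separated molecules at ωB97M-V/def2-TZVP//B3LYP-D3(BJ)/def2-SVP in the gas phase that comes to 1.7 kcal/mol. The enthalpy version is a barrier in enthalpy above the separated molecules at ωB97M-V/def2-TZVP//B3LYP-D3(BJ)/def2-SVP in the gas phase that comes to 1.2 kcal/mol. Next in the series stands a barrier in free energy (harmonic, 1 atm) above the separated molecules at ωB97M-V/def2-TZVP//B3LYP-D3(BJ)/def2-SVP in the gas phase that comes to 14.4 kcal/mol. With the low modes treated differently one obtains a barrier in free energy (low modes after Grimme, 1 atm) above the separated molecules at ωB97M-V/def2-TZVP//B3LYP-D3(BJ)/def2-SVP in the gas phase that comes to 15.0 kcal/mol. Changing the standard state yields a barrier in free energy (low modes after Grimme, 1 M) above the separated molecules at ωB97M-V/def2-TZVP//B3LYP-D3(BJ)/def2-SVP in the gas phase that comes to 13.1 kcal/mol.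

There remains the starting point of the count. The two partners form a complex on the way to the saddle point, and from it the computed climb is a barrier in electronic energy above the complex of the two partners at ωB97M-V/def2-TZVP//B3LYP-D3(BJ)/def2-SVP in the gas phase that comes to 7.2 kcal/mol.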